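In `C[C@@H:3]1[S:9][CH:5]=[C:8]1[N+](=O)[O-]>>C/[CH:3]=[C:8](\[N+](=O)[O-])[CH:5]=[S:9]` the bond that has to be broken is S9-C3, and no bond has to be made between atoms that were apart. The reactant is a four-membered ring of S9, C3, C8 and C5. C3 carries the methyl group and one hydrogen and is a stereocentre, C8 carries the nitro group, and C5 carries one hydrogen. C5 and C8 share the double bond of the ring, and C8 is also bonded to C3. Cutting S9-C3 leaves the chain S9, C5, C8, C3, with the methyl group on C3 at its end. Sulfur then has a single neighbour, and it keeps its two bonds by a double bond to C5: S9-C5 rises to a double bond. C5 cannot also keep its double bond to C8, so C5-C8 drops to a single bond. That leaves C8 one bond short, and C3 has lost its bond to sulfur, so C8-C3 rises to a double bond. Two curved arrows draw all of this: the pair of S9-C3 goes to S9-C5, and the second pair of C5-C8 goes to C8-C3. The nitro group keeps its formal charges, positive on nitrogen and negative on one oxygen, and none of its bonds changes. C3 and C5 each keep their hydrogen, so reactant and product are isomers. The product is an open chain of two double bonds joined by a single bond, with a carbon-sulfur double bond at one end. As drawn, the methyl and nitro groups stand on the same side of C8-C3, and C3 is no longer a stereocentre. How high is the saddle point between these two structures?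

Each number in a solvent rests on single points at the gas-phase geometries, in electronic energy at B3LYP-D3(BJ)/def2-SVP, and is set against the gas phase; the barrier is counted from the minimum at the reactant end of the path; up to 0.5 kcal/mol counts as about the same. The calculation assigns the ring opening a barrier of 20.4 kcal/mol in the gas phase. In the conductor-like model acetonitrile lowers the barrier by 0.5 kcal/mol and toluene lowers it by 0.3 kcal/mol: both count as about the same as in the gas phase. In SMD acetonitrile lowers the barrier by 1.0 kcal/mol and toluene lowers it by 0.5 kcal/mol: the second counts as about the same as in the gas phase. The conductor-like model and SMD lie within 0.5 kcal/mol of each other in the barrier, for each solvent. By charge is meant the IAO charge. The labelled atoms are C3, C5, C8 and S9, the ring atoms of the reactant as drawn, and at them S9-C3 breaks, S9-C5 and C8-C3 each rise to a double bond, and C5-C8 drops to a single bond. The labelled atoms bear 0.25 e less charge, whatever its sign, at the transition state than at the reactant end of the path. In every 100 steps computed alike whose labelled atoms bear over 0.10 e less charge, signs aside, at the transition state, acetonitrile in the conductor-like model lowers the barrier in 31, raises it in 34 and leaves it about the same in 35: this step belongs to the 35 with about the same barrier; in SMD acetonitrile lowers this step's barrier.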